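Which bonds have to be made and which broken in `[CH:5]#[N+:1][NH-:9].C/[CH:2]=[CH:8]/C1OCCO1>>C[C@H:2]1[CH:5]=[N:1][NH:9][C@@H:8]1C1OCCO1`? Read the labels. Two bonds have to be made, C5-C2 and N9-C8, and the drawing shows no bond lost outright. In `[CH:5]#[N+:1][NH-:9]` the atoms C5 and N9 are the two ends of the chain, with N1 between them carrying the positive formal charge and N9 the negative one. In `C/[CH:2]=[CH:8]/C1OCCO1` the atoms C2 and C8 share the double bond; C2 carries the methyl group and C8 the ring with two oxygens. C2-C8 drops to a single bond. C5-N1 is drawn triple on the left and double on the right. The atoms C5, N1, N9, C8 and C2 then close a ring of five atoms in the product. The step drawn here, read from left to right, is a 1,3-dipolar cycloaddition of a nitrile imine to an alkene.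

The drawing leaves the energies open. What has to be known? How high does the saddle point stand, and how far does that number differ from one level to another? Which level found the structures in the first place? The saddle point and the minima on both sides were optimised at B3LYP-D3(BJ)/def2-SVP, and each other level here is a single point on those geometries. Here the level is B3LYP-D3(BJ)/def2-SVP in the gas phase, energies are told in electronic energy and a barrier is measured from the separated molecules, save where something else is named. The starting value is a barrier of 4.0 kcal/mol at B3LYP-D3(BJ)/def2-SVP in the gas phase, in electronic energy, above the separated molecules.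

A barrier is always a barrier at some level. What do the others give? With only the basis set exchanged, the energies on those geometries come to a barrier of 6.7 kcal/mol at B3LYP-D3(BJ)/def2-TZVP//B3LYP-D3(BJ)/def2-SVP in the gas phase, in electronic energy, above the separated molecules. What if the basis set stays and the functional is exchanged? On the same geometries there stands a barrier of 3.6 kcal/mol at PBE0-D3(BJ)/def2-SVP//B3LYP-D3(BJ)/def2-SVP in the gas phase, in electronic energy, above the separated molecules. And with functional and basis set both exchanged? The calculation on those geometries arrives at a barrier of 7.8 kcal/mol at ωB97X-D/6-311+G(d,p)//B3LYP-D3(BJ)/def2-SVP in the gas phase, in electronic energy, above the separated molecules.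

The saddle point is one question; the other end of the path is another. Where does the product stand against the reactants? The optimised minima yield a -64.7 kcal/mol reaction energy at B3LYP-D3(BJ)/def2-SVP in the gas phase, in electronic energy, between the separate, relaxed molecules of the two sides. On those geometries the exchanged basis set brings a -58.4 kcal/mol reaction energy at B3LYP-D3(BJ)/def2-TZVP//B3LYP-D3(BJ)/def2-SVP in the gas phase, in electronic energy, between the separate, relaxed molecules of the two sides. The exchanged functional, on the same geometries, brings a -73.7 kcal/mol reaction energy at PBE0-D3(BJ)/def2-SVP//B3LYP-D3(BJ)/def2-SVP in the gas phase, in electronic energy, between the separate, relaxed molecules of the two sides. With both exchanged, those geometries carry a -70.1 kcal/mol reaction energy at ωB97X-D/6-311+G(d,p)//B3LYP-D3(BJ)/def2-SVP in the gas phase, in electronic energy, between the separate, relaxed molecules of the two sides.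

Each of the other levels can now be held against the barrier of the optimisation, one at a time. How far apart are they? Set against B3LYP-D3(BJ)/def2-SVP, B3LYP-D3(BJ)/def2-TZVP//B3LYP-D3(BJ)/def2-SVP raises the barrier, counted from the separated molecules, by 2.7 kcal/mol; both barriers are in electronic energy in the gas phase. Next, set against B3LYP-D3(BJ)/def2-SVP, PBE0-D3(BJ)/def2-SVP//B3LYP-D3(BJ)/def2-SVP moves the barrier, counted from the separated molecules, by 0.4 kcal/mol: the two values count as about the same; both barriers are in electronic energy in the gas phase. And then, set against B3LYP-D3(BJ)/def2-SVP, ωB97X-D/6-311+G(d,p)//B3LYP-D3(BJ)/def2-SVP raises the barrier, counted from the separated molecules, by 3.8 kcal/mol; both barriers are in electronic energy in the gas phase.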